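In `CC(=O)[C:6]#[N+:4][O-:3].CO[C:2]#[CH:5]>>CO[c:2]1[o:3][n:4][c:6](C(C)=O)[cH:5]1` the bonds to make are C6-C5 and O3-C2, and the two triple bonds to take down are C6-N4 and C5-C2.

The step drawn here, read from left to right, is a 1,3-dipolar cycloaddition of a nitrile oxide to an alkyne.

Five labelled atoms take part: three from the nitrile oxide and two from the alkyne. The nitrile oxide `CC(=O)[C:6]#[N+:4][O-:3]` is a chain of C6, N4 and O3. C6 is triple-bonded to N4, N4 carries the formal positive charge, and O3, singly bonded to N4, carries the formal negative charge. C6 also bears an acetyl group, attached through its carbonyl carbon, so the carbonyl stands directly on a reacting carbon. The alkyne `CO[C:2]#[CH:5]` is methoxyacetylene. C5 is its terminal carbon and bears one hydrogen; C2 is the inner alkyne carbon and bears the methoxy group through that group's oxygen.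

The reacting ends of the nitrile oxide are C6 and O3, and those of the alkyne are C5 and C2. As drawn, the carbon end C6 meets the hydrogen-bearing C5, and the oxygen end O3 meets the methoxy-bearing C2. The acetyl and methoxy groups have no bond that changes.

The product `CO[c:2]1[cH:5][c:6](C(C)=O)[n:4][o:3]1` holds one new five-membered ring, an isoxazole made of O3, N4, C6, C5 and C2 and closed by the new bonds C6-C5 and O3-C2. C6 now bears the acetyl group inside that ring, C2 bears two oxygens, O3 and the methoxy oxygen, and C5 keeps its hydrogen. The formal charges on N4 and O3 are absent from the product as drawn.

On geometries from B3LYP-D3(BJ)/def2-SVP throughout: electronic energies in the gas phase, with barriers from the complex of the two partners. The two molecules first bind to a complex that lies 6.9 kcal/mol below them at B3LYP-D3(BJ)/def2-SVP; from the separated molecules the saddle point stands at 1.0 kcal/mol: the barriers here count from the complex, where the climb starts. The depth of the complex is no sharp number here: in a double-zeta basis close partners borrow each other's basis functions, and that lowers both the complex and the transition state by a few kcal/mol against the separated molecules. From B3LYP-D3(BJ)/def2-SVP to ωB97M-V/def2-TZVP this step's barrier goes from 7.9 kcal/mol to 13.1 kcal/mol: by +5.2 kcal/mol. For that change the class's median is +2.2 kcal/mol over 122 steps computed alike; eight of ten lie between +0.8 kcal/mol and +3.1 kcal/mol; this step lies over the upper end of that span. Add the class's median to a barrier at B3LYP-D3(BJ)/def2-SVP: in eight of ten or more of these steps the sum lay within 1.4 kcal/mol of the barrier at ωB97M-V/def2-TZVP; on a next step of the class allow for as much. For this step the sum did not come within the allowance: 10.1 kcal/mol, 3.0 kcal/mol from its barrier at ωB97M-V/def2-TZVP; without the median added the miss is 5.2 kcal/mol; this step is itself among the 122 steps counted.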